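`c1(cc2c(nccc2)c(c1OC)N1CCN(CCC1)[C@@H:4]([C:6]([N:5]1[CH2:3]CNC[CH2:2]1)=[O:1])c1nc(sc1)C(C)C)C`

Both sides of this step keep every bond and the configuration at C4: the quinoline with its methoxy and methyl groups, the diazepane ring, the thiazole with its isopropyl group, and the piperazine ring on the carbonyl all stay in place. Start and end share one drawing: `c1(cc2c(nccc2)c(c1OC)N1CCN(CCC1)[C@@H:4]([C:6]([N:5]1[CH2:3]CNC[CH2:2]1)=[O:1])c1nc(sc1)C(C)C)C` The moving part is C6-N5, the bond joining the carbonyl carbon to a nitrogen of the piperazine ring. What happens here is a rotation around the carbon-nitrogen bond of a tertiary amide. The carbonyl carbon C6 also carries C4, while the ring methylenes C2 and C3 flank N5 and serve as markers of the turn. The origin of the energies and coordinates is the neural network potential OrbMol v2.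

The forecaster, given only the drawing and the motion, took C6-N5 for an ordinary amide bond, whose turning breaks the overlap between the nitrogen lone pair and the carbonyl, and began from the cost of a simple dialkyl amide in isolation. Two features seemed to pull that cost down: N5 could pyramidalize easily and the second ring nitrogen could withdraw a little electron density, but more importantly the crowded centre C4 pressed on whichever ring methylene lay on its side, a strain partly released once the ring stood roughly perpendicular to the carbonyl plane at the saddle. The forecaster regarded C2 and C3 as equivalent methylenes of a symmetric ring, and judged that the end differed from the start only through the stereocentre at C4 and small contacts of the far ring amine hydrogen with the thiazole or the quinoline. That reasoning put the end minus the start near zero, slightly positive with the start as the reference minimum. With overlap lost and N5 pyramidal at the saddle, the forecaster also anticipated a clear stretch of the axis.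

C2 and C3 trade places: C2 is on the side of O1 at the outset, C3 at the finish. Gas-phase electronic energy is meant, measured from the starting minimum. The computation finds a 21.3 kcal/mol barrier. A single initial conformer stands behind the barrier. The guess for the barrier, 15.0 kcal/mol, lay 6.3 kcal/mol too low. The step ends 1.1 kcal/mol above its start. The same saddle point stands as a barrier of 20.2 kcal/mol for the way back. On the end minus the start the forecaster said 0.4 kcal/mol, which is 0.7 kcal/mol too low. The potential was fitted to ωB97M-V with def2-TZVPD.

The geometry begins at the axis itself. C6-N5 comes to 1.42 Å at the top, against 1.35 Å at the outset and 1.35 Å at the finish. The guess for the axis at the saddle point, 1.44 Å, turned out 0.02 Å too long. Two torsions follow the ring methylenes through the turn. At the top the torsion O1-C6-N5-C2 comes to 68°; it is about 0° at the outset and about 175° at the finish. At the outset the torsion O1-C6-N5-C3 is about 175°, at the top -64°, at the finish about 5°. At the top both groups on N5 lean toward O1, one on each face of the carbonyl plane. One sum follows the shape at the nitrogen. The total of the bond angles around N5 moves from 360° through about 340° at the top to 359°. Two further bonds at the carbonyl carbon complete the account. At the outset C6-C4 is 1.54 Å, at the top 1.53 Å, at the finish 1.54 Å. At the outset C6-O1 is 1.22 Å, at the top 1.21 Å, at the finish 1.22 Å. Just one of the two paths over the top was computed.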